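`CS/[CH:4]=[CH:9]/[CH:3]=[CH2:6].CC(=O)OC[CH:7]=[O:8]>>CS[C@@H:4]1[CH:9]=[CH:3][CH2:6][O:8][C@@H:7]1COC(C)=O`

`CS/[CH:4]=[CH:9]/[CH:3]=[CH2:6].FC(F)[CH:7]=[O:8]>>CS[C@@H:4]1[CH:9]=[CH:3][CH2:6][O:8][C@@H:7]1C(F)F`

Taken from left to right as drawn, each of the two reactions is a hetero-Diels-Alder reaction of a diene with a heterodienophile.

The single change between the two structures is the group on C7: an acetoxymethyl group in the acetoxymethyl member, a difluoromethyl group in the difluoromethyl member. On the left-hand side of each reaction stand two molecules. One is the open-chain diene, a carbon chain running C4, C9, C3, C6, with a methylthio group on C4 and a methylene end at C6. The other is an aldehyde, with C7 as its carbonyl carbon and O8 as its oxygen. On the right-hand side stands one molecule, a six-membered ring of C4, C9, C3, C6, O8 and C7. Two bonds are new there: C4-C7 joins the sulfur-bearing end of the diene to the aldehyde carbon, and C6-O8 joins the methylene end to the aldehyde oxygen. C4-C9, C3-C6 and C7-O8 each drop to a single bond, and C9-C3 rises to a double bond. The changed group sits directly on C7, an atom whose bonds change: on the carbonyl carbon on the left-hand side, and on the ring carbon between C4 and O8 on the right-hand side.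

Reactants and products keep the structures optimised at B3LYP-D3(BJ)/def2-SVP, at whichever level their energy is computed; one definition serves both members: right-hand side less left-hand side, taken between the separate, relaxed molecules of the two sides; lower means more negative or less positive, and a lower member is named only where the two differ by more than 1.0 kcal/mol; what is compared throughout is the electronic reaction energy in the gas phase. Taken at B3LYP-D3(BJ)/def2-SVP, the reaction energy is -28.3 kcal/mol in the acetoxymethyl member's case and -33.8 kcal/mol in the difluoromethyl member's; the difluoromethyl member's reaction energy is the lower of the two, by 5.5 kcal/mol. At ωB97M-V/def2-TZVP the reaction energy of the acetoxymethyl member is -28.6 kcal/mol and that of the difluoromethyl member -33.1 kcal/mol, so that the difluoromethyl member lies 4.5 kcal/mol lower. The difference, the difluoromethyl member's reaction energy less the acetoxymethyl member's, is what a formal exchange would cost or give: the difluoromethyl member's reaction forwards together with the acetoxymethyl member's backwards. On going from B3LYP-D3(BJ)/def2-SVP to ωB97M-V/def2-TZVP the reaction energy of the acetoxymethyl member shifts by -0.3 kcal/mol, the one of the difluoromethyl member by +0.7 kcal/mol; with its sign, the difference is -5.5 kcal/mol before and -4.5 kcal/mol after the change, 1.0 kcal/mol apart. Within the class (1,499 counted pairs from 1,358 reactions), by size, reaction energies shift by 1.3 kcal/mol in the median and differences change by 0.5 kcal/mol; eight in ten differences change by no more than 1.3 kcal/mol; for the 1,075 pairs that can be ranked at B3LYP-D3(BJ)/def2-SVP, the ranking at ωB97M-V/def2-TZVP is the same in 960, reversed in 2 and too close to call in 113; this pair was itself counted for the class. For one more pair from the class, take the difference at ωB97M-V/def2-TZVP to be its value at B3LYP-D3(BJ)/def2-SVP: within 1.3 kcal/mol of that value eight times out of ten; of the 1,075 ranked pairs the ranking survives in 960; a difference changes by 0.5 kcal/mol in the median, a reaction energy on its own shifts by 1.3 kcal/mol: at least twice as much; the 1.3 kcal/mol reflects how the differences scatter, not how accurate either level is. For this pair the rule is off by 1.0 kcal/mol, a miss within the 1.3 kcal/mol that covers eight pairs in ten; at B3LYP-D3(BJ)/def2-SVP as at ωB97M-V/def2-TZVP, the lower reaction energy belongs to the difluoromethyl member.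

How often such an estimate holds was counted on some computed cases of the class; for further cases it may hold less often.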